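The case begins at the reactant end of the path, before any bond has started to change, with the reaction as drawn: `Cc1ccc(C(C)(C)[CH:9]=[O+:7][BH3-:1])cc1>>Cc1ccc(C(C)(C)[CH2:9][O:7][BH2:1])cc1`. The step drawn here, read from left to right, is a hydride shift from boron to carbon in the Lewis adduct of a borane and a carbonyl compound.

The adduct at this end is `[BH3-:1][O+:7]=[CH:9]C(C)(C)c1ccc(C)cc1`. Its boron atom, B1, carries three hydrogens, H1 among them, and a bond to O7. The drawing places a formal negative charge on B1 and a formal positive charge on O7. O7 is joined to C9 by a double bond, and the carbonyl part is that of an aldehyde: C9 bears one hydrogen of its own and one carbon substituent. That substituent is a quaternary carbon with two methyl groups and a benzene ring, and the ring carries its own methyl group para to that attachment. The ring therefore stands one carbon removed from C9. On B1 there is no group other than the hydrogens and the oxygen.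

The product at the other end is `[BH2:1][O:7][CH2:9]C(C)(C)c1ccc(C)cc1`. Comparing the two drawings atom by atom gives the changes. H1 has passed from B1 to C9, and these two atoms are the two neighbours of O7 in both structures. The bond H1-C9 forms and the bond B1-H1 breaks, so one bond forms and one breaks. C9-O7 drops to a single bond. B1-O7 is drawn as a single bond on both sides. C9 is now a methylene carbon, carrying the former H1 and the hydrogen it bore in the adduct, and it is bonded to O7 and the quaternary carbon. B1 carries two hydrogens and O7, and the formal charges of the adduct are gone from the drawing. The quaternary carbon, its two methyl groups and the substituted ring appear identically on both sides, and none of their bonds stands among those that change.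

The two drawings fix which atoms take part and which bonds change. How far those bonds have come at the saddle point is a question for the path itself, followed from the saddle point down to both ends.

Counted from the minimum at the reactant end of the path, the energies are electronic, at B3LYP-D3(BJ)/def2-SVP in the gas phase; how far a bond has come is measured by the share made of its change in Wiberg bond order from end to end of the path. 15.2 kcal/mol up to the saddle point, -35.2 kcal/mol from end to end of the path. The saddle point in numbers: H1-C9 2.07 Å (bond order 0.07) and B1-H1 1.24 Å (bond order 0.87). The 85 steps of its class, computed alike, have a median of 10% for how far the two forming and breaking bonds have come at the saddle point, and eight of ten lie between 4% and 14%; here it is 7% on the mean: this step lies inside that span. Cut in two at their median reaction energy, -37.5 kcal/mol, these steps part so: the more downhill half has its saddle points at a median of 12%, the other half at 10%: 2 points apart, the more downhill half the further along, but step by step the tie is weak (a correlation of -0.16 between reaction energy and progress; short of -0.50): in this class the two halves do not part clearly; this step is of the less downhill half. Its class beside two others computed alike, in the order of their median reaction energies; each gives that median and the median of how far the bonds have come at the saddle points: this step's own class, 85 steps: -37.5 kcal/mol, 10%; 210 steps of the kind an electrocyclic ring opening of a cyclobutene: -9.5 kcal/mol, 45%; 34 steps of the kind a sulfoxide syn elimination: +1.1 kcal/mol, 50%. On a next step of this step's class allow for 6 points to either side of the class's median: eight of ten or more of its steps lie within that. At the more reliable ωB97M-V/def2-TZVP the median reaction energy for the sulfoxide syn elimination would be about +10 kcal/mol in place of +1.1 kcal/mol.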